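Look at the reactant, `[CH:9]#[C:12][C@H:3]([OH:5])[CH2:10][OH:11]`, as it is drawn. C3 carries a hydroxyl group through O5, a hydrogen H3, and the ethynyl group made of C12 and C9. Next to C3 sits the methylene carbon C10, which bears the second hydroxyl group, O11 with H11. You have an alkyne, two hydroxyl groups and one carbon-carbon single bond between the two oxygen-bearing carbons. What can such a molecule do by itself?

Three things are told here. In channel 2, `O[C@@H:3]([C:12]#[CH:9])[CH2:10][OH:11]>>O[CH:3]=[C:12]=[CH2:9].[O:11]=[CH2:10]`, C9-H11 forms, while O11-H11 breaks and C10-C3 breaks; the reacting atoms make a ring of six at the transition state, and the product side holds a hydroxyallene and formaldehyde. In channel 1, `C#C[C@H:3]([OH:5])[CH2:10]O>>[H][H].C#C[C:3](=[O:5])[CH2:10]O`, H10-H5 forms and C10-H3 forms, while C10-H10 breaks, C3-H3 breaks and O5-H5 breaks; again a ring of six atoms, and the product side holds dihydrogen and a ketone. In channel 3, `OC[C@H:3]([C:12]#[CH:9])[OH:5]>>OC[CH:3]=[C:12]=[CH:9][OH:5]`, O5-C9 forms and C3-O5 breaks; here the ring has four atoms, and the product is one molecule.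

What would you say from the structures alone? The forecaster reasoned that the barriers should depend on how many bonds reorganise at once and on how comfortably the ring can be arranged. It expected the smallest barrier for channel 2, since the six-membered cycle should let the alkyne accept the hydrogen as a strong carbonyl group forms. The forecaster thought that the four-membered arrangement of channel 3 would be an awkward one with unfavourable electronic demands, so it expected a barrier above that of channel 2. Channel 1 was expected to be the most demanding, because the forecaster judged that loss of dihydrogen joined to an extra hydrogen shift should suffer from poor overlap.

Before any energy, the conventions: the level is ωB97X-D3/def2-TZVP in the gas phase and the energies are given in electronic energy, unless something else is named; a barrier is counted from the reactant as the data set optimised it. The energies at ωB97X-D3/def2-TZVP are those of the data set of Grambow, Pattanaik and Green; the set checked for each saddle point that the motion of the imaginary mode fits the bonds that change and reports no path followed down from any of them; bond orders, charges and any energy named at B3LYP-D3(BJ)/def2-SVP are ours, on the data set's geometries. On the ranking of the three: the blind forecast that the barriers would rise in the order channel 2, channel 3 and channel 1 holds: in rising order of the barrier in electronic energy at ωB97X-D3/def2-TZVP in the gas phase (above the reactant as the data set optimised it): channel 2, 45.5 kcal/mol; channel 3, 70.1 kcal/mol; channel 1, 98.1 kcal/mol.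

Now take each saddle point as a still picture. One more convention for that: bond orders are Wiberg bond orders in the IAO basis, at B3LYP-D3(BJ)/def2-SVP on the data set's geometries. The optimised structure of the six-ring fragmentation has 1.29 Å for C9-H11 and 1.29 Å for O11-H11 and 2.00 Å for C10-C3 at the transition state of channel 2. How far have these three bonds come? At the transition state of channel 2, C9-H11, O11-H11 and C10-C3 are about equally far along.

Turn to the hydroxyl shift. Its four-membered ring shows 1.68 Å for O5-C9 and 1.71 Å for C3-O5 at the transition state of channel 3. In shares of the change, O5-C9 has made 56% of its change in bond order, and C3-O5 has made 38% of its change in bond order.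

Then the loss of dihydrogen. Its saddle point shows 0.82 Å for H10-H5 and 1.91 Å for C10-H3 and 1.99 Å for C10-H10 and 1.14 Å for C3-H3 and 1.66 Å for O5-H5 at the transition state of channel 1. What about the hydrogen H3? C3-H3 has made 16% of its change in bond order, and C10-H3 has made 11% of its change in bond order. Set against the dihydrogen part: at the transition state of channel 1, H10-H5 is further along than C10-H3, and at the transition state of channel 1, O5-H5 is further along than C3-H3.

Where do the product sides lie? The calculation gives them in rising order of the reaction energy in electronic energy at ωB97X-D3/def2-TZVP in the gas phase (between the two sides as the data set optimised them): channel 3, -2.0 kcal/mol; channel 2, 12.9 kcal/mol; channel 1, 26.5 kcal/mol.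

Which barrier is the one to remember? Channel 2 has the smallest barrier of the channels told here. For the gap to its nearest rival, the barrier in electronic energy at ωB97X-D3/def2-TZVP in the gas phase (above the reactant as the data set optimised it) of channel 3 lies 24.6 kcal/mol above that of channel 2.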